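`C/[N:1]=[N+:9](\C)[N-:8]c1cccc(F)c1.C[C:4]#[CH:2]>>C[N:1]1[N:9](C)[N:8](c2cccc(F)c2)[CH:2]=[C:4]1C`

`C/[N:1]=[N+:9](\C)[N-:8]c1cccc(F)c1.FC(F)(F)[C:4]#[CH:2]>>C[N:1]1[N:9](C)[N:8](c2cccc(F)c2)[CH:2]=[C:4]1C(F)(F)F`

Each of the two reactions drawn here, read from left to right, is a 1,3-dipolar cycloaddition of an azimine to an alkyne.

The azimine is the same in the methyl member and the trifluoromethyl member. It is an open chain of three nitrogens. N1 carries a methyl group and is double-bonded to N9. N9 carries a second methyl group and the formal positive charge. N8 carries the formal negative charge and a phenyl ring with a fluorine meta to the nitrogen. The chain ends, N1 and N8, are the atoms that bond to the alkyne.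

The alkyne in each member has a terminal carbon, C2, which carries a hydrogen, and an inner carbon, C4, which carries the substituent. Two bonds form in both members: N1-C4 and N8-C2. As drawn, no bond breaks outright. N1-N9 drops to a single bond, and C4-C2 goes from a triple bond to a double bond.

The one changed group is the substituent on C4: a methyl group in the methyl member, a trifluoromethyl group in the trifluoromethyl member. It stands directly on a reacting atom: C4 is one end of the new bond N1-C4.

Each product is a neutral five-membered ring of N1, N9, N8, C2 and C4, with no formal charges left. Both nitrogen methyl groups and the fluorophenyl ring stay on their atoms, and the varied group stays on C4.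

Either member's barrier starts from the separated molecules; every barrier below is an electronic energy in the gas phase; no structure is optimised anew for either level: the geometries are those of B3LYP-D3(BJ)/def2-SVP; no lower barrier is named where the two lie within 1.0 kcal/mol.

At B3LYP/def2-SVP one finds a barrier of 23.5 kcal/mol for the methyl member and of 16.0 kcal/mol for the trifluoromethyl member; the trifluoromethyl member's is the lower by 7.5 kcal/mol.

At B3LYP-D3(BJ)/def2-SVP the barrier is 14.6 kcal/mol for the methyl member and 6.8 kcal/mol for the trifluoromethyl member; the gap is 7.8 kcal/mol, and the lower barrier is the trifluoromethyl member's.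

Between B3LYP/def2-SVP and B3LYP-D3(BJ)/def2-SVP the two barriers move by -8.9 kcal/mol (the methyl member) and -9.2 kcal/mol (the trifluoromethyl member); the gap between the two, counted as the trifluoromethyl member's barrier less the methyl member's, changes from -7.5 kcal/mol to -7.8 kcal/mol, by 0.3 kcal/mol.

Over 354 counted pairs, made of 297 reactions of this class, the sizes of the moves have these medians: 8.6 kcal/mol for a barrier, 0.4 kcal/mol for a gap; for eight of ten gaps the move is 0.8 kcal/mol or less; where the gap is called at B3LYP/def2-SVP, in 214 pairs, the order holds at B3LYP-D3(BJ)/def2-SVP in 196, turns in 2 and is too close to call in 16; this pair is among those counted.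

With a further pair of the class in view, the gap at B3LYP-D3(BJ)/def2-SVP is estimated as the gap at B3LYP/def2-SVP, plus or minus 0.8 kcal/mol in eight cases of ten; a barrier by itself moves by 8.6 kcal/mol in the median, at least twice as far as a gap (0.4 kcal/mol); the 0.8 kcal/mol comes from the spread of the gaps' moves and says nothing of the error of either level.

Here the gap moves by 0.3 kcal/mol, which is within the allowance of 0.8 kcal/mol; the trifluoromethyl member has the lower barrier at B3LYP/def2-SVP and at B3LYP-D3(BJ)/def2-SVP alike: the order holds.

How often such an estimate holds was counted on some computed cases of the class; for further cases it may hold less often.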